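Study notes on one step: `[C@]1(C)(SC(NC(=O)C)=NN1C(=O)C)C[CH:7]=[CH2:2].[C:8](C1CCCCC1)#[N+:1][O-:9]>>CC(N1[C@@](SC(=N1)NC(C)=O)(C)C[C@H:7]1[CH2:2][C:8](=[N:1][O:9]1)C1CCCCC1)=O`.

To the forecaster, the alkene looked unactivated at first glance, with only an alkyl substituent on it. The forecaster had the drawings, the bonds that change, the method and what was asked, but no number. It reasoned that the methylene group beside C7 would leave the acetyl and acetamido groups only a weak inductive effect on the pi bond. The forecaster concluded that the barrier should sit close to that of a simple alkyl-substituted alkene with an alkyl nitrile oxide. It argued that the linear dipole would have to bend at C8 and N1 on approach, and that this bending would be much of the cost. The cyclohexyl group was thought to be a mild donor that would add little hindrance at C8. The forecaster assumed that the large substrate would offer dispersion contact and weak electrostatic attraction through its polar amide and acetyl groups. That contact should bring the value down somewhat.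

For the two forming bonds, the forecaster reasoned that C2-C8 should be the shorter one because the terminal C2 would be the favoured site and carbon-carbon overlap would develop readily. It expected C7-O9 to stay longer because C7 would be more hindered and oxygen would interact at longer range.

The drawing shows a cycloaddition of a nitrile oxide to a terminal alkene.

Reading the drawing: C2-C8 and C7-O9 are new bonds in the product, C8-N1 drops from triple to double, and C2-C7 becomes single. C8 carries the cyclohexyl group on both sides, and C7 carries the methylene group that links it to the sulfur-containing ring.

Now the numbers, one item at a time.

The neural network potential OrbMol v2 gave both geometries and energies. The potential mimics ωB97M-V/def2-TZVPD. Energies and geometries both include a correction from a small network taught on related steps at the potential's target DFT level.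

Barriers are counted from the separated molecules, as gas-phase electronic energy.

The calculation gives a 12.3 kcal/mol barrier. The blind forecast of 10.0 kcal/mol for the barrier lay 2.3 kcal/mol too low. The overall balance of the step is a reaction energy of -47.8 kcal/mol between the separated, relaxed molecules of both sides. One initial conformer lies behind the barrier.

Geometry next, and a note for later: charges and Wiberg bond orders stem from GFN2-xTB. The optimised product has a C2-C8 length of 1.51 Å in the path's last minimum and C7-O9 measuring 1.44 Å in the path's last minimum.

Over to the saddle point. Of the bonds drawn in the reactants, the three to read are a C2-C7 bond order of 1.68 in the transition structure, a C8-N1 bond order of 2.11 and an N1-O9 bond order of 1.35.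

The two forming bonds come next. The carbon-carbon one has a C2-C8 bond order of 0.28, with C2-C8 at 2.15 Å at the saddle. The forecast of 2.22 Å for C2-C8 turned out 0.07 Å too long.

The carbon-oxygen one has a C7-O9 bond order of 0.19, with a C7-O9 distance of 2.28 Å at the transition state. The forecast of 2.40 Å for C7-O9 was 0.12 Å too long.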